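Let's start with what you can read off the drawing: `C[N:7]=[N+:6]=[N-:5].c1cc(C[C:9]#[CH:4])co1>>C[n:7]1[n:6][n:5][c:9](Cc2ccoc2)[cH:4]1`. On the left stand two partners, and I want you to check what sits on each reacting atom. In `C[N:7]=[N+:6]=[N-:5]`, N7 carries the methyl group. N6 is the middle nitrogen, bonded to both N7 and N5, with the formal positive charge. N5 is the terminal nitrogen, with the formal negative charge and no group on it. In `[CH:4]#[C:9]Cc1ccoc1`, C4 is the terminal carbon of the triple bond and carries a hydrogen, while C9 is the inner carbon and carries a methylene group. That methylene group leads on to a furan ring, which is drawn the same on both sides of the arrow.

Now turn to the right-hand side, `C[n:7]1[cH:4][c:9](Cc2ccoc2)[n:5][n:6]1`. It holds a new ring, and the members of that ring are N7, N6, N5, C9 and C4. The methyl group stays on N7, the methylene group stays on C9, and the hydrogen stays on C4. So two bonds must form: N7-C4 and N5-C9. C4-C9, a triple bond on the left, is a ring bond on the right, and N7-N6 and N6-N5 are ring bonds on the right as well.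

The step drawn here, read from left to right, is a 1,3-dipolar cycloaddition of an azide to an alkyne.

We need two conventions for what comes next. For every number you will hear, the setting, unless another is named: electronic energy, B3LYP-D3(BJ)/def2-SVP, the gas phase, with a barrier measured from the complex of the two partners. When I speak of bonds, the charges are IAO charges and the bond orders are of Wiberg's kind, in the IAO basis.

Now walk along the path from the reactant end, and keep your eye on N7 and C4, and on N5 and C9. In the calculation, the point at 3% of the stretch of the path in which the bonds change has an electronic energy at B3LYP-D3(BJ)/def2-SVP in the gas phase of 13.8 kcal/mol above the complex of the two partners, with 2.45 Å for N7-C4 (bond order 0.08), 2.52 Å for N5-C9 (0.07).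

Where does the transition state lie? The transition state comes at 30% of the stretch of the path in which the bonds change.

How high is it? The calculation gives a barrier of 19.2 kcal/mol in electronic energy above the complex of the two partners at B3LYP-D3(BJ)/def2-SVP in the gas phase. Beside it stands a barrier of 23.0 kcal/mol in electronic energy above the complex of the two partners at ωB97M-V/def2-TZVP//B3LYP-D3(BJ)/def2-SVP in the gas phase.

How far have the two forming bonds come at that point? At the transition state the two forming bonds stand, on average, at 22% of their change in bond order; under 40% counts as early and over 60% as late, so it is early; the per cent of the stretch measures something else, the place on the way. The path runs in one stage.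

Look at N7-C4 and N5-C9 again, and you see that the point at 30% of the stretch of the path in which the bonds change has an electronic energy at B3LYP-D3(BJ)/def2-SVP in the gas phase of 19.2 kcal/mol above the complex of the two partners, with 2.19 Å for N7-C4 (bond order 0.28), 2.20 Å for N5-C9 (0.28). Note that the point at 30% of that stretch is not the path's end: its energy stands 90.6 kcal/mol above the minimum at the product end of the path. The computed step has a reaction energy of -71.4 kcal/mol in electronic energy between the minima at the two ends of the path at B3LYP-D3(BJ)/def2-SVP in the gas phase.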